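Let us put on the board what the forecaster could see, and what not. It had the two drawn structures, the list of bonds that change, the level and the medium. It had no number from the calculation.

The reactant is `Cc1c(N)noc1N`, with labels `C[c:9]1[c:7](N)[n:3]o[c:2]1N`. It is a five-membered ring that holds one oxygen and one nitrogen side by side. C2 sits next to the ring oxygen and bears an amino group. N3 sits on the other side of that oxygen. C7 bears the second amino group and C9 the methyl group. The product is `C[C:9]1=[C:7](N)[N:3]2O[C:2]12N`. In it C2-N3 forms across the ring, and no bond breaks. C2, N3 and the oxygen then make a three-membered ring, and C2, N3, C7 and C9 make a four-membered ring fused to it.

Now the reasoning from the structures alone. The forecaster reasoned that the closure would destroy the special stability of the flat five-membered ring. It reasoned that two small rings would have to be built at a cost in bent angles. The forecaster judged that the amino groups could help only slightly, and that the methyl group would be a spectator. It saw no leaving group, so it expected nothing to drive the motion and the step to run strongly against the energy. The forecaster concluded that the transition state should therefore look like the product, with the new bond expected to be largely made and the ring already puckered. For the barrier it expected a very large cost, and it guessed toward the top of the range that it had in mind.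

We go to the calculation, geometry ahead of energy. How close have the two atoms come at the saddle point? The calculation gives C2-N3 at 1.79 Å at the transition state, against C2-N3 at 1.47 Å at the product end of the path. On this length, the blind forecast of 1.75 Å for C2-N3 at the transition state is 0.04 Å shorter than the calculated value and counts as a hit.

Next we ask how much bond there is at that distance. A word on conventions: bond orders are Wiberg bond orders in the IAO basis and charges are IAO charges, at B3LYP-D3(BJ)/def2-SVP. The calculation gives a bond order of 0.44 for C2-N3 at the transition state, and C2-N3 has covered 45% of the way to its product bond order. Around the four-membered ring we find a bond order of 0.97 for C2-C9, a bond order of 1.53 for C7-C9 and a bond order of 1.08 for C7-N3. As for the course of the path, along the path the bonds change in one stage. On the position of the saddle point, the blind forecast that the transition state would be late does not hold: the saddle point is central.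

The charges on the two atoms that join are worth a line on the board. The calculation gives C2 with a charge of 0.31 e at the reactant end of the path and N3 with a charge of -0.23 e. At the saddle point it gives C2 with a charge of 0.46 e at the transition state and N3 with a charge of -0.34 e.

Now the energies, and for them we need a convention: barriers are counted from the minimum at the reactant end of the path; unless something else is named they are given in electronic energy, in the gas phase, at ωB97M-V/def2-TZVP//B3LYP-D3(BJ)/def2-SVP. For the two ends of the path the calculation gives a reaction energy in electronic energy between the minima at the two ends of the path at ωB97M-V/def2-TZVP//B3LYP-D3(BJ)/def2-SVP in the gas phase that comes to 63.2 kcal/mol. How high is the saddle point above the reactant? The geometry method itself gives a barrier of 74.7 kcal/mol in electronic energy above the minimum at the reactant end of the path at B3LYP-D3(BJ)/def2-SVP in the gas phase. A second functional on the same structures gives a barrier of 73.3 kcal/mol in electronic energy above the minimum at the reactant end of the path at M06-2X/def2-TZVP//B3LYP-D3(BJ)/def2-SVP in the gas phase. The value we count by is a barrier of 72.2 kcal/mol in electronic energy above the minimum at the reactant end of the path at ωB97M-V/def2-TZVP//B3LYP-D3(BJ)/def2-SVP in the gas phase. On the barrier, the blind forecast of 68.0 kcal/mol for the barrier in electronic energy above the minimum at the reactant end of the path at ωB97M-V/def2-TZVP//B3LYP-D3(BJ)/def2-SVP in the gas phase lies 4.2 kcal/mol under the calculated value.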